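`C1CC[CH:9]=[C:4]([CH:7]=[CH2:3])C1.c1ccc([CH:5]=[S:6])cc1`

Start with the ring: six reacting atoms, C3, C7, C4, C9, C5 and S6, form it at the transition state. The step as drawn is `C1CC[CH:9]=[C:4]([CH:7]=[CH2:3])C1.c1ccc([CH:5]=[S:6])cc1>>c1ccc([C@@H:5]2[C@@H:9]3CCCC[C:4]3=[CH:7][CH2:3][S:6]2)cc1`. The step drawn here, read from left to right, is a hetero-Diels-Alder reaction of a diene with a thiocarbonyl compound. Partner A is `[CH2:3]=[CH:7][C:4]1=[CH:9]CCCC1`, which bears C3, C4, C7 and C9, and partner B is `[S:6]=[CH:5]c1ccccc1`, which bears C5 and S6.

Reading the drawing: two bonds form, C9-C5 and C3-S6. C9-C4 drops to a single bond, C7-C3 drops to a single bond, and C5-S6 drops to a single bond. C4-C7 rises to a double bond. Now the neighbours. The phenyl group stands on C5, which also carries one hydrogen. C3 is a methylene end, and C7 carries one hydrogen and links C3 to C4. C9 and C4 both belong to the six-membered carbon ring of partner A. In the product the new ring holds the sulfur and shares C9 and C4 with that carbon ring, and the phenyl group stays on C5.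

Open points: how long are the two new bonds at the saddle point, and where does that point lie between the two ends of the path? The shape of the transition state is endo, with phenyl as the reference group. The saddle point has a single imaginary frequency of 353i cm-1. Its geometry has C9-C5 at 2.41 Å and C3-S6 at 2.30 Å at the transition state. For comparison, the product end has C9-C5 measuring 1.57 Å at the product end of the path and C3-S6 measuring 1.86 Å.

Next, bonding. Charges are IAO charges and bond orders are Wiberg bond orders in the IAO basis, at B3LYP-D3(BJ)/def2-SVP. How far has each new bond come? C9-C5 has made 29% of its change in bond order at the transition state, and C3-S6 has made 45% of its change in bond order. Which of the two stands further on? At the transition state, C3-S6 is further along than C9-C5, because the bond order of C3-S6 at the transition state, 0.46, is larger than that of C9-C5, 0.29. Where does that put the saddle point? On average the two forming bonds stand at 37% of their change in bond order at the transition state, and the transition state is early. Is there any intermediate to look for? In the calculation, the path runs in one stage.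

Which partner gives electrons? Partner A has given up 0.16 e of charge at the transition state, and partner B has taken up 0.16 e of charge at the transition state.

On to energies. Unless something else is named, an energy here is an electronic energy at ωB97M-V/def2-TZVP on geometries from B3LYP-D3(BJ)/def2-SVP in the gas phase and a barrier is counted from the separated molecules. What does bending each partner into shape cost? The electronic distortion energy of partner A at B3LYP-D3(BJ)/def2-SVP in the gas phase, 17.0 kcal/mol, is larger than that of partner B, 5.4 kcal/mol. Against that cost stands an electronic interaction energy of -21.4 kcal/mol between the two distorted partners at the transition state at B3LYP-D3(BJ)/def2-SVP in the gas phase.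

How high is the climb from the separated molecules? The calculation gives a 7.0 kcal/mol barrier in electronic energy above the separated molecules at ωB97M-V/def2-TZVP//B3LYP-D3(BJ)/def2-SVP in the gas phase. And where does the step end? It ends with a reaction energy of -38.7 kcal/mol in electronic energy between the separate, relaxed molecules of the two sides at ωB97M-V/def2-TZVP//B3LYP-D3(BJ)/def2-SVP in the gas phase.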